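`C=C[N:2]=[N+:7]=[N-:8].CCOC[C:4]#[CH:1]>>C=C[n:2]1[n:7][n:8][c:4](COCC)[cH:1]1`

`C=C[N:2]=[N+:7]=[N-:8].FC(F)(F)OC[C:4]#[CH:1]>>C=C[n:2]1[n:7][n:8][c:4](COC(F)(F)F)[cH:1]1`

Each of the two reactions drawn here, read from left to right, is a 1,3-dipolar cycloaddition of an azide to an alkyne.

Same in both: the azide, vinyl azide, with its vinyl group on N2 and the nitrogen chain N2, N7, N8 ending at the terminal atom N8. Same too is the reacting end of the partner, a terminal alkyne whose triple bond C1-C4 has a hydrogen on C1 and a methylene carbon on C4. In both the ethoxy member and the trifluoromethoxy member, two bonds form, N2-C1 and N8-C4, and these close a five-membered ring of N2, N7, N8, C4 and C1. No bond breaks as drawn; C1-C4, a triple bond in the alkyne, and N7-N8 both end up as ring bonds. The one change is the group on the methylene carbon: ethoxy in the ethoxy member, trifluoromethoxy in the trifluoromethoxy member. Each group is attached through its oxygen. It stands on no reacting atom: the methylene carbon lies between it and C4, an atom that gains a bond. Each product is a triazole with the vinyl group on N2, a hydrogen on C1, and on C4 the methylene carbon with its ethoxy or trifluoromethoxy group.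

Every barrier below is an electronic energy in the gas phase; one set of geometries, from B3LYP-D3(BJ)/def2-SVP, serves both levels; a barrier means, for both members, the height above the separated molecules; no lower barrier is named where the two lie within 1.0 kcal/mol.

At B3LYP-D3(BJ)/def2-SVP the calculation gives 13.8 kcal/mol for the ethoxy member and 12.2 kcal/mol for the trifluoromethoxy member; the gap is 1.6 kcal/mol, and the lower barrier is the trifluoromethoxy member's.

The barriers at B3LYP-D3(BJ)/def2-TZVP are 17.6 kcal/mol for the ethoxy member and 15.8 kcal/mol for the trifluoromethoxy member; the trifluoromethoxy member's is the lower by 1.8 kcal/mol.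

The ethoxy member's barrier moves by +3.8 kcal/mol from B3LYP-D3(BJ)/def2-SVP to B3LYP-D3(BJ)/def2-TZVP, the trifluoromethoxy member's by +3.6 kcal/mol; with its sign, as the trifluoromethoxy member's barrier less the ethoxy member's, the gap reads -1.6 kcal/mol and then -1.8 kcal/mol: a move of 0.2 kcal/mol.

Over 697 counted pairs, made of 504 reactions of this class, the median size of a barrier's move is 3.9 kcal/mol, that of a gap's move 0.3 kcal/mol; 0.7 kcal/mol or less is the move of eight gaps in ten; of the 370 pairs with a called gap at B3LYP-D3(BJ)/def2-SVP the order is the same at B3LYP-D3(BJ)/def2-TZVP for 296, the other way round for 1 and too close to call for 73; this pair is one of those counted.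

With a further pair of the class in view, take the gap at B3LYP-D3(BJ)/def2-SVP as the estimate of the gap at B3LYP-D3(BJ)/def2-TZVP, usually to within 0.7 kcal/mol; the barriers themselves move at least twice as far: 3.9 kcal/mol in the median against 0.3 kcal/mol; what is counted is what the change of level does to a pair's gap, not the error of either level.

This pair's gap moves by 0.2 kcal/mol, within the allowance of 0.7 kcal/mol; the order of the two holds, with the trifluoromethoxy member the lower at B3LYP-D3(BJ)/def2-SVP as at B3LYP-D3(BJ)/def2-TZVP.

How often such an estimate holds was counted on some computed cases of the class; for further cases it may hold less often.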